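Start with the groups at the reacting atoms in `c1ccc(CC[C:1]#[CH:3])cc1.C[BH:9]C>>C[B:9](C)[C:1](CCc1ccccc1)=[CH2:3]`: on the alkyne, C1 carries a chain of two methylene groups ending in a phenyl ring, and C3 is the terminal carbon, with one hydrogen of its own; on the borane, B9 carries two methyl groups and H9. The step drawn here, read from left to right, is a hydroboration of an alkyne by a free monomeric borane, boron and hydrogen adding to one side over four centres. The left side holds two molecules, the terminal alkyne `[CH:3]#[C:1]CCc1ccccc1` and dimethylborane `C[BH:9]C`. The right side holds one molecule, the alkenylborane `[CH2:3]=[C:1](CCc1ccccc1)[B:9](C)C`. On the product side, C1-B9 is a new bond and C3-H9 is a new bond. B9-H9 is gone, as H9 passes from B9 to C3. C1-C3 is drawn as a triple bond on the left and as a double bond on the right. Both substituents of that double bond, the boron and the chain, stand on C1. C3 ends as a methylene end, with the former H9 beside the hydrogen it already had. B9 has three carbon neighbours in the product: C1 and the two methyl carbons. By reaction energy is meant the difference between the separate, relaxed molecules of the two sides; the energies are electronic, in the gas phase; both levels are run on one set of geometries, from B3LYP-D3(BJ)/def2-SVP. This step's reaction energy reads -51.7 kcal/mol at B3LYP-D3(BJ)/def2-SVP and -48.6 kcal/mol at ωB97M-V/def2-TZVP; that is a shift of +3.1 kcal/mol. Within the class, over 104 counted steps, the shift has its median at +3.6 kcal/mol; +2.8 kcal/mol to +4.4 kcal/mol holds eight of ten; this step, one of those counted, lies inside that span. On a further step of the class, add 3.6 kcal/mol to its reaction energy at B3LYP-D3(BJ)/def2-SVP to estimate the one at ωB97M-V/def2-TZVP, give or take 0.8 kcal/mol, as far as that span reaches from the median; the margin tells how well the one level can stand in for the other in this class, not how accurate either is. On this step: -51.7 kcal/mol plus 3.6 kcal/mol gives -48.1 kcal/mol, against -48.6 kcal/mol at ωB97M-V/def2-TZVP, 0.5 kcal/mol away, inside the margin.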